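The step is drawn here: `[Pd+:2]([c:6]1nnc2n1nc(Oc1cc(ccc1-c1cnccc1)C(F)(F)F)cc2)(<-[P:1](C(C)(C)C)(C(C)(C)C)C(C)(C)C)<-[OH:4][B-:3]([c:5]1cccs1)(O)O>>[Pd:2](<-[OH:4][B:3](O)O)([c:6]1n2nc(ccc2nn1)Oc1c(ccc(c1)C(F)(F)F)-c1cccnc1)([c:5]1cccs1)<-[P:1](C(C)(C)C)(C(C)(C)C)C(C)(C)C`

Begin at the far end, at the trifluoromethyl group on the benzene ring. An ether oxygen and a pyridine ring sit on neighbouring carbons of that benzene ring. The oxygen leads into the pyridazine half of a fused triazolopyridazine, and the walk crosses that ring system to its triazole half. There C6, flanked by nitrogens, is bonded to Pd2, which carries a formal positive charge in the drawing. Pd2 also holds P1. P1 belongs to tri-tert-butylphosphine. The last neighbour drawn on Pd2 is O4, a hydroxyl oxygen that also sits on B3. This boron carries a formal negative charge, further hydroxyl groups and C5, the thiophene carbon next to sulfur. The step is a transmetalation from a bound boronate. The thiophene ring is the group in motion: C5 leaves B3 for Pd2. The source of both geometries and energies is OrbMol v2, a neural network potential. In the final drawing both formal charges are gone, Pd2 holds the thiophene ring, C6, P1 and O4, and B3 keeps O4 and its hydroxyl groups.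

The drawing leaves several questions open. Does C5 touch the metal before the step begins? Which groups stand opposite each other on palladium? How far has the exchange run at the saddle point? How high is the barrier?

The drawing leaves it out, but C5 bridges B3 and Pd2 from the start. Take the angles at the metal first. The angle C5-Pd2-O4 goes from 68° at the start to 75° at the saddle point and to 84° at the end. At the transition state C5 stands opposite P1, and O4 opposite C6. The angle C6-Pd2-O4 is 164° at the start, 163° at the transition state and 166° at the end. The potential was trained to match ωB97M-V/def2-TZVPD. Now follow the moving carbon. Pd2-C5 is 2.09 Å at the saddle, against 2.29 Å at the start and 2.02 Å at the end. C5-B3 is 1.66 Å at the start and 1.97 Å in the transition state. Then turn to the atoms that stay in place. B3-O4 is 1.53 Å at the start, 1.48 Å at the saddle point and 1.40 Å at the end. Pd2-O4 is 2.13 Å at the start and 2.17 Å at the transition state, and Pd2-C6 passes from 1.96 Å through 1.96 Å in the transition structure to 1.95 Å.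

The energies come last. Counting starts at the first minimum, with gas-phase electronic energy. This step has a barrier of 4.4 kcal/mol. The barrier rests on a single starting conformer. Counted from the start, the final form is 8.1 kcal/mol lower, which leaves 12.5 kcal/mol for the reverse step. This is a single step of the cycle, from a complex treated as formed.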